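The forecaster could see two drawn structures and the list of bonds that change. It saw no energy, no length and no bond order from any calculation. The starting material is `C[O:9][C:1]1(O)NO[C:4](=O)[O:7]1`, a five-membered ring in which C1 carries a methoxy group through O9, a hydroxyl group, the ring nitrogen and the ring oxygen O7. On the other side of O7 sits C4, which already has a carbonyl oxygen of its own. The product is the open chain `C[O:9][C:4](=O)ON[C:1](O)=[O:7]`. To get from one to the other, the methoxy oxygen has to change carbons: C1-O9 breaks and C4-O9 forms. The ring bond C4-O7 breaks, and C1-O7 rises to a double bond. The reacting atoms C1, O7, C4 and O9 form a ring of four atoms at the transition state.

The forecaster reasoned that moving an oxygen across such a four-atom array should be costly. It thought that O9 would have to approach C4 at a cramped angle, and that the departing oxygens could not line up well with the carbonyl groups that the product would have. Against this cost the forecaster argued that C1 should be ready to let O9 go and to close down to a carbonyl with O7. It also assumed that C4 would readily take up an incoming oxygen. The forecaster judged that ring opening and a new carbonyl group should help as well, and it concluded that the barrier would end up between easy and prohibitive. On the geometry the forecaster pictured a balanced saddle point. It expected C1-O9 to be stretched a good deal and C4-O9 to be still somewhat long. The forecaster inferred that the transition state would be central on the path.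

Now to the geometry of the optimised saddle point, starting with the bond to be made. The methoxy oxygen has come in toward the carbonate carbon, with C4-O9 measuring 1.75 Å at the transition state, on the way to C4-O9 measuring 1.33 Å at the product end of the path. The blind forecast of 1.85 Å for C4-O9 at the transition state was 0.10 Å too long, which counts as a hit. The bond that the methoxy group leaves starts with C1-O9 measuring 1.37 Å at the reactant end of the path, and the saddle point has C1-O9 measuring 1.67 Å at the transition state. On that distance, the forecast of 1.95 Å for C1-O9 was 0.28 Å too long. The third bond is the ring bond: the calculation finds C4-O7 measuring 1.35 Å at the reactant end of the path and C4-O7 measuring 1.87 Å at the transition state.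

Lengths alone leave open how far each bond has come, and bond orders speak to that; by bond order is meant the Wiberg bond order in the IAO basis, by charge the IAO charge, at B3LYP-D3(BJ)/def2-SVP. In these terms C4-O9 has made 43% of its change in bond order at the transition state, and C1-O9 has made 45% of its change in bond order. For the ring bond, C4-O7 has made 65% of its change in bond order. At the transition state, C4-O7 is further along than C4-O9. The bond that turns into the new carbonyl shows a C1-O7 bond order of 1.27 at the transition state. On average the three forming and breaking bonds stand at 51% of their change in bond order. As to where the saddle point lies on the path, the blind forecast that the transition state would be central holds: the transition state is central.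

What remains is the height of the climb. A word on conventions: unless something else is named, an energy here is an electronic energy at ωB97M-V/def2-TZVP on geometries from B3LYP-D3(BJ)/def2-SVP in the gas phase, and a barrier is counted from the minimum at the reactant end of the path. The two ends of the path are linked by a reaction energy of 0.7 kcal/mol in electronic energy between the minima at the two ends of the path at ωB97M-V/def2-TZVP//B3LYP-D3(BJ)/def2-SVP in the gas phase. Between them the four-atom saddle point stands as a 56.0 kcal/mol barrier in electronic energy above the minimum at the reactant end of the path at ωB97M-V/def2-TZVP//B3LYP-D3(BJ)/def2-SVP in the gas phase. The blind forecast of 36.0 kcal/mol for the barrier in electronic energy above the minimum at the reactant end of the path at ωB97M-V/def2-TZVP//B3LYP-D3(BJ)/def2-SVP in the gas phase was 20.0 kcal/mol too low.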